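The cyano member is `C[C:8]1=[CH:4][CH2:10][S:9](=O)(=O)[CH2:6][CH:1]=[C:7]1C#N>>C/[C:8]([CH:4]=[CH2:10])=[C:7](\C#N)[CH:1]=[CH2:6].O=[S:9]=O`, and the trifluoromethyl member is `C[C:8]1=[CH:4][CH2:10][S:9](=O)(=O)[CH2:6][CH:1]=[C:7]1C(F)(F)F>>C/[C:8]([CH:4]=[CH2:10])=[C:7](\C(F)(F)F)[CH:1]=[CH2:6].O=[S:9]=O`.

The two reactions shown share their class: either one, taken from left to right as drawn, is a cheletropic loss of sulfur dioxide from a 2,7-dihydrothiepine 1,1-dioxide to a hexa-1,3,5-triene whose middle double bond is cis along the chain.

Both reactions share one ring skeleton on the left-hand side and one kind of product pair on the right-hand side. Each left-hand side is a single seven-membered ring containing a sulfur atom that bears two oxygens. Each right-hand side is an open carbon chain beside a separate molecule of sulfur dioxide. The ring atoms, in sequence, are S9, C10, C4, C8, C7, C1 and C6, with C6 bonded back to S9. On the left-hand side, C4 and C8 share a double bond, as do C7 and C1. In both reactions, C10-S9 and C6-S9 break, and S9 keeps no bond to carbon. C10-C4, C8-C7 and C1-C6 each rise to a double bond, while C4-C8 and C7-C1 each drop to a single bond. C10 and C6 are then the methylene ends of the chain. The one group changed between the members is the substituent on C7: a cyano group in the cyano member and a trifluoromethyl group in the trifluoromethyl member. On both sides of each reaction it sits on C7, an atom shared by C8-C7 and C7-C1. C7 has no bond to S9 on the left-hand side. C1 stands between C7 and C6, and C8 and C4 stand between C7 and C10.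

Reaction energies are ranked with their signs, the more negative being the lower, and not ranked at 1.0 kcal/mol or less apart; for both members the reaction energy is taken between the separate, relaxed molecules of the two sides, right-hand side less left-hand side; neither the kind of energy nor the level changes: each number is an electronic reaction energy at B3LYP-D3(BJ)/def2-SVP; structures are not part of the comparison: reactants and products are the gas-phase ones in both media.

In the gas phase, 10.4 kcal/mol is computed as the reaction energy of the cyano member, 19.4 kcal/mol as that of the trifluoromethyl member; the cyano member's reaction energy is the lower of the two, by 9.0 kcal/mol.

The reaction energies in a conductor-like polarizable continuum model of acetonitrile are 13.3 kcal/mol (the cyano member) and 22.3 kcal/mol (the trifluoromethyl member); the two differ by 9.0 kcal/mol, with the cyano member the lower.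

Run the trifluoromethyl member's reaction forwards and the cyano member's backwards, on paper: the energy of that exchange is the trifluoromethyl member's reaction energy less the cyano member's.

The cyano member's reaction energy shifts by +2.9 kcal/mol between the gas phase and the conductor-like model of acetonitrile; the trifluoromethyl member's shifts by +2.9 kcal/mol; the difference is +9.0 kcal/mol both times: unchanged to the tenth.

The count for this class covers 128 pairs built from 92 reactions: the median shift of a reaction energy is 3.0 kcal/mol in size, the median change of a difference 0.4 kcal/mol; eight in ten differences change by 0.7 kcal/mol or less; a lower member is named in the gas phase in 82 pairs; in the conductor-like model of acetonitrile that member stays lower in 70, gives way in none, and the call is too close in 12; that count includes this pair.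

Looking ahead to the next pair of this class, take the difference in the conductor-like model of acetonitrile to be its value in the gas phase: within 0.7 kcal/mol of that value eight times out of ten; the lower member stays the lower in 70 of 82 pairs that can be ranked; the 0.4 kcal/mol of a difference compares with 3.0 kcal/mol for a reaction energy on its own: at least double; the accuracy of the continuum model is not what these counts test.

In this pair the difference is the same to the tenth at both settings, within the rule's 0.7 kcal/mol; and the cyano member keeps the lower reaction energy from the gas phase to the conductor-like model of acetonitrile.

How often such an estimate holds was counted on some computed cases of the class; for further cases it may hold less often.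

The gas-phase reaction energies are better taken from ωB97M-V/def2-TZVP, which on the same geometries gives +18.4 kcal/mol for the cyano member and +27.3 kcal/mol for the trifluoromethyl member.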